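How far along its path does the saddle point of this step lie, and how does the step stand among its like: `C[Si:5](C)(C)[N:7](c1ccccc1F)[CH:8]=[O:1]>>C[Si:5](C)(C)[O:1]/[CH:8]=[N:7]/c1ccccc1F`?

Begin with the bonds that have to be made and broken, named by their labels. Si5-O1 forms and Si5-N7 breaks. N7-C8 rises to a double bond, and C8-O1 drops to a single bond. These four bonds are the whole of the change, and Si5, N7, C8 and O1 are the reacting atoms.

The step drawn here, read from left to right, is a 1,3-shift of a silyl group from nitrogen to oxygen.

Now look at what sits on those atoms in the reactant, `C[Si:5](C)(C)[N:7]([CH:8]=[O:1])c1ccccc1F`. Si5 carries three methyl groups, and its fourth bond goes to N7. N7 has three neighbours: Si5, the formyl carbon C8 and a phenyl ring. That ring has six carbons and bears one fluorine, on the ring carbon beside the one bonded to the nitrogen. C8 carries one hydrogen and is doubly bonded to O1, and O1 has no other neighbour. So the oxygen that receives the silicon is the oxygen of a formyl group, and the nitrogen that gives the silicon up also bears the fluorophenyl group.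

In the product, `C[Si:5](C)(C)[O:1]/[CH:8]=[N:7]/c1ccccc1F`, O1 has two neighbours, Si5 and C8. C8 still carries its hydrogen, and it is now joined to O1 by a single bond and to N7 by a double bond. N7 has two neighbours, C8 and the fluorophenyl ring. All three methyl groups remain on Si5, and the fluorophenyl ring remains on N7. Neither structure carries a formal charge.

Read along the reactant, the chain of reacting atoms runs Si5, N7, C8, O1. Read along the product, it runs Si5, O1, C8, N7. C8 links N7 and O1 in both structures, and Si5 is bonded to one of those two atoms at each end of the step.

A bond's progress is the share made of its change in Wiberg bond order from end to end of the path; the energies, electronic, in the gas phase, at B3LYP-D3(BJ)/def2-SVP, count from the minimum at the reactant end of the path. This step's barrier is 21.1 kcal/mol and its reaction energy +4.0 kcal/mol. At the saddle point Si5-O1 measures 2.04 Å (bond order 0.37) and Si5-N7 measures 2.08 Å (bond order 0.44). On the mean the two forming and breaking bonds have come 47% of their way at the saddle point; the 46 steps of its class computed alike show a median of 51%, eight of ten between 48% and 55%: this step lies at the lower edge of that span, within a point of its end. These steps split at their median reaction energy, +9.2 kcal/mol: the less uphill half has its saddle points at a median of 49%, the other half at 53%: in this class the bonds have come less far at the saddle points of the less uphill steps; this step is of the less uphill half. Three classes computed alike, in the order of their median reaction energies, each with that median and with the median of how far the bonds have come at its saddle points: 166 steps of the kind a 1,3-dipolar cycloaddition of a nitrile ylide to an alkene: -61.9 kcal/mol, 23%; 2,117 steps of the kind a Claisen-type [3,3]-sigmatropic rearrangement of an allyl vinyl or allyl aryl ether, sulfide or amine: -16.3 kcal/mol, 44%; this step's own class, 46 steps: +9.2 kcal/mol, 51%. Eight of ten or more of the steps of this step's class keep within 4 points of its median; allow for as much on a next step of the class; less far the less uphill that next step is. At the more reliable ωB97M-V/def2-TZVP the median reaction energy for the 1,3-dipolar cycloaddition of a nitrile ylide to an alkene would be about -70 kcal/mol in place of -61.9 kcal/mol.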